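`C=C[N:3]=[N+:5]=[N-:2].CC(C)[C:6]1=[CH:7]CCC1`

In both reactions the same ring alkene, `CC(C)[C:6]1=[CH:7]CCC1`, carries an isopropyl group on C6 and a hydrogen on C7, and it meets an azide whose chain of three nitrogens runs N3, N5, N2. The ring of this alkene has five carbons as drawn. For the vinyl member the reaction is drawn as `C=C[N:3]=[N+:5]=[N-:2].CC(C)[C:6]1=[CH:7]CCC1>>C=C[N:3]1[N:5]=[N:2][C@@H:7]2CCC[C@:6]12C(C)C`, and for the cyanomethyl member as `N#CC[N:3]=[N+:5]=[N-:2].CC(C)[C:6]1=[CH:7]CCC1>>CC(C)[C@:6]12CCC[C@H:7]1[N:2]=[N:5][N:3]2CC#N`. Two bonds form in the same step: N3 bonds to C6 and N2 bonds to C7, so a new ring of five atoms closes through N3, N5, N2, C7 and C6, fused to the ring of the alkene. As drawn, C6-C7 drops to a single bond, and N3-N5 drops to a single bond as well.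

Only the group on N3 differs. That group stands directly on an atom that gains a bond. In the vinyl member the carbon on N3 belongs to a carbon-carbon double bond; in the cyanomethyl member the carbon on N3 is a methylene that bears the cyano group. Everything at C6 and C7 is identical in the two members. What does this exchange do to the barrier of the step? Does it touch the new bond at N3, or the one at the other end of the azide? And where does each step end?

Unless something else is named, barriers are counted from the separated molecules and given in electronic energy, in the gas phase, at ωB97M-V/def2-TZVP//B3LYP-D3(BJ)/def2-SVP. For this pair, from the cyanomethyl member to the vinyl member the barrier in electronic energy above the separated molecules at ωB97M-V/def2-TZVP//B3LYP-D3(BJ)/def2-SVP in the gas phase goes up by 1.8 kcal/mol, from 15.8 kcal/mol to 17.6 kcal/mol.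

The group stands on N3. The bond to ask about next is N3-C6, then N2-C7, and within each saddle point the two distances can be set against each other. In the calculation, N3-C6 at the transition state of the cyanomethyl member, 2.28 Å, is longer than N2-C7, 2.11 Å. Turning to the vinyl group, N3-C6 at the transition state of the vinyl member, 2.25 Å, is longer than N2-C7, 2.12 Å.

How do the two members compare across the reacting atoms as a whole? The bond orders are of Wiberg's kind, in the IAO basis, at B3LYP-D3(BJ)/def2-SVP. Set side by side, the two members are about the same in the N3-C6 distance, the N2-C7 distance, the mean share of their change in bond order that the two forming bonds have made and the synchronicity, all at the transition state. As for the position along the path, the transition state is early in both members.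

Both products carry the new ring, and the end point of each step can now be compared: the reaction energy in electronic energy between the separate, relaxed molecules of the two sides at ωB97M-V/def2-TZVP//B3LYP-D3(BJ)/def2-SVP in the gas phase for the cyanomethyl member, -35.9 kcal/mol, is lower than that for the vinyl member, -34.5 kcal/mol. The barriers can also be compared with the method that produced the geometries, where the barrier in electronic energy above the separated molecules at B3LYP-D3(BJ)/def2-SVP in the gas phase for the cyanomethyl member, 8.9 kcal/mol, is lower than that for the vinyl member, 10.8 kcal/mol.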